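Which bonds have to be made and which altered in the reaction `F[C:8][F:7].COC(=O)O[C:1]#[C:6]c1ccccc1>>COC(=O)O[C:1]1=[C:6](c2ccccc2)[C@@:8]1(F)[F:7]`, and what barrier does this step have?

The step drawn here, read from left to right, is an addition of a singlet carbene to an alkyne (a cyclopropene forms).

C8-C1 and C8-C6 have to be made, and these are the two bonds that form. No bond has to be broken outright: C1-C6, a triple bond in the alkyne, stands as a double bond in the product. The partner that supplies C8 is difluorocarbene, `F[C]F`, a neutral carbon carrying two fluorines, F7 and one unlabelled, and nothing else. C8 has two bonds as drawn and bears no hydrogen. The other partner, `COC(=O)O[C:1]#[C:6]c1ccccc1`, is an alkyne with a different group at each end. C1 bears an oxygen, and that oxygen belongs to a methyl carbonate: it links C1 to a carbonyl carbon, which also carries a methoxy group. C6 bears a phenyl ring through a carbon-carbon bond. Neither alkyne carbon carries a hydrogen. The carbonate group and the phenyl ring appear unchanged on both sides of the reaction as drawn. The product, `COC(=O)O[C:1]1=[C:6](c2ccccc2)[C:8]1(F)[F:7]`, has a new three-membered ring of C1, C6 and C8, with the double bond C1-C6 inside it; C8 is now a ring carbon bearing both fluorines, C1 keeps the carbonate oxygen and C6 keeps the phenyl ring.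

Gas phase, electronic energies, barriers from the complex of the two partners; the geometries come from B3LYP-D3(BJ)/def2-SVP. From the separated molecules this step's barrier at B3LYP-D3(BJ)/def2-SVP reads -2.2 kcal/mol: the minus sign means that the saddle point lies below them; they first bind to a complex 5.2 kcal/mol below them, and from that complex the barriers here are counted. Keep basis-set superposition in mind: with a double-zeta basis, partners that sit close use each other's basis functions, so the complex and the saddle point both come out a few kcal/mol too low relative to the separated molecules. This step's barrier reads 3.0 kcal/mol at B3LYP-D3(BJ)/def2-SVP and 5.7 kcal/mol at ωB97M-V/def2-TZVP, a move by +2.7 kcal/mol. Eight of ten of the 111 steps of its class computed alike show a move between +2.4 kcal/mol and +5.5 kcal/mol, with a median of +3.5 kcal/mol: this step lies inside that span. What to allow for on a next step of this class computed alike: 2.0 kcal/mol around the barrier at B3LYP-D3(BJ)/def2-SVP with the class's median added, as in eight of ten or more of these steps. On this step itself 3.0 kcal/mol with the median added gives 6.5 kcal/mol, 0.8 kcal/mol from the 5.7 kcal/mol at ωB97M-V/def2-TZVP: within that allowance; without the median added the miss is 2.7 kcal/mol; this step is one of the 111 steps counted.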